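`CC(C)[N:2]=[N+:5]=[N-:3].C/[CH:6]=[CH:9]/C=O`

Bonds for this step: N2-C9 forms and N3-C6 forms. That is all that is made, and as drawn no bond is cut outright. The azide is `CC(C)[N:2]=[N+:5]=[N-:3]`, with the isopropyl group on N2, N5 in the middle carrying the formal positive charge, and N3 at the end carrying the formal negative charge. The alkene partner is `C/[CH:6]=[CH:9]/C=O`: C6 bears the methyl group, C9 bears the aldehyde group. C9-C6 and N2-N5 each drop to a single bond, and N5-N3 stays drawn as a double bond in the product `CC(C)[N:2]1[N:5]=[N:3][C@@H:6](C)[C@@H:9]1C=O`. N2 ends up joined to the isopropyl carbon, to N5 and to C9, so the aldehyde carbon's neighbour sits next to the substituted nitrogen in the new heterocycle. At the saddle point the reacting atoms N2, N5, N3, C6 and C9 form a ring of five atoms, and the aldehyde carbonyl group is s-trans to the reacting C9-C6 double bond.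

The saddle point and the minima on both sides were optimised at B3LYP-D3(BJ)/def2-SVP in the gas phase; all other levels below are single points on those geometries. Convention for my own later reading: unless something else is named, an energy here is an electronic energy at B3LYP-D3(BJ)/def2-SVP in the gas phase, and a barrier is counted from the separated molecules.

Questions to carry through. How high is the barrier at the level of the geometries? What does each other level do to that number? And what happens to the reaction energy?

Shifts, going through the levels by name. Taking away the correction term: in electronic energy in the gas phase, the change from B3LYP-D3(BJ)/def2-SVP to B3LYP/def2-SVP//B3LYP-D3(BJ)/def2-SVP raises the barrier, counted from the separated molecules, by 8.1 kcal/mol. Keeping it and swapping the basis set: in electronic energy in the gas phase, the change from B3LYP-D3(BJ)/def2-SVP to B3LYP-D3(BJ)/6-31G(d)//B3LYP-D3(BJ)/def2-SVP moves the barrier, counted from the separated molecules, by 0.9 kcal/mol, which counts as about the same. Next level: in electronic energy in the gas phase, the change from B3LYP-D3(BJ)/def2-SVP to M06-2X/6-31G(d)//B3LYP-D3(BJ)/def2-SVP raises the barrier, counted from the separated molecules, by 3.1 kcal/mol. Then: in electronic energy in the gas phase, the change from B3LYP-D3(BJ)/def2-SVP to PBE0-D3(BJ)/def2-SVP//B3LYP-D3(BJ)/def2-SVP moves the barrier, counted from the separated molecules, by 0.6 kcal/mol, which counts as about the same. And for the remaining one, in electronic energy in the gas phase, the change from B3LYP-D3(BJ)/def2-SVP to ωB97X-D/6-311+G(d,p)//B3LYP-D3(BJ)/def2-SVP raises the barrier, counted from the separated molecules, by 5.7 kcal/mol.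

Now the barriers themselves, same order of levels. The starting number is a 12.8 kcal/mol barrier in electronic energy above the separated molecules at B3LYP-D3(BJ)/def2-SVP in the gas phase. The single points then give a 20.9 kcal/mol barrier in electronic energy above the separated molecules at B3LYP/def2-SVP//B3LYP-D3(BJ)/def2-SVP in the gas phase. Next in my list stands an 11.9 kcal/mol barrier in electronic energy above the separated molecules at B3LYP-D3(BJ)/6-31G(d)//B3LYP-D3(BJ)/def2-SVP in the gas phase. After that I have a 15.9 kcal/mol barrier in electronic energy above the separated molecules at M06-2X/6-31G(d)//B3LYP-D3(BJ)/def2-SVP in the gas phase. The next entry is a 12.2 kcal/mol barrier in electronic energy above the separated molecules at PBE0-D3(BJ)/def2-SVP//B3LYP-D3(BJ)/def2-SVP in the gas phase. The list of barriers closes with an 18.5 kcal/mol barrier in electronic energy above the separated molecules at ωB97X-D/6-311+G(d,p)//B3LYP-D3(BJ)/def2-SVP in the gas phase.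

Reaction energies, kept apart from the barriers. For the level of the geometries the calculation finds a reaction energy of -23.6 kcal/mol in electronic energy between the separate, relaxed molecules of the two sides at B3LYP-D3(BJ)/def2-SVP in the gas phase. Then comes a reaction energy of -15.5 kcal/mol in electronic energy between the separate, relaxed molecules of the two sides at B3LYP/def2-SVP//B3LYP-D3(BJ)/def2-SVP in the gas phase. With the other basis set I note a reaction energy of -24.8 kcal/mol in electronic energy between the separate, relaxed molecules of the two sides at B3LYP-D3(BJ)/6-31G(d)//B3LYP-D3(BJ)/def2-SVP in the gas phase. The next single points yield a reaction energy of -31.2 kcal/mol in electronic energy between the separate, relaxed molecules of the two sides at M06-2X/6-31G(d)//B3LYP-D3(BJ)/def2-SVP in the gas phase. Beside that I write a reaction energy of -31.1 kcal/mol in electronic energy between the separate, relaxed molecules of the two sides at PBE0-D3(BJ)/def2-SVP//B3LYP-D3(BJ)/def2-SVP in the gas phase. The final entry is a reaction energy of -27.9 kcal/mol in electronic energy between the separate, relaxed molecules of the two sides at ωB97X-D/6-311+G(d,p)//B3LYP-D3(BJ)/def2-SVP in the gas phase.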